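Two drawings go up on the board: `C#[C:13]/[N:9]=[C:6](/N)[NH:12]C>>C#[C:13][NH:12]C.N[C:6]#[N:9]` is the first reaction, and `[H]/N=[C:4](/[CH3:7])[CH2:3]C[CH:5]=[O:8]>>C1[CH:5]([OH:8])[CH2:3]1.N=[C:4]=[CH2:7]` is the second reaction. Let us take our time with each of them and read them atom by atom, with the labels in front of us.

We begin with the first reaction. What goes in is `C#[C:13]/[N:9]=[C:6](/N)[NH:12]C`, and we walk along it from the alkyne end. C13 is the inner carbon of a carbon-carbon triple bond, and that ethynyl group sits on N9. N9 is joined by a double bond to C6. C6 carries two further nitrogens: an unlabelled amino group and N12, which bears a hydrogen and a methyl group. Three nitrogens around one carbon: we are looking at a guanidine with an ethynyl group on its doubly bonded nitrogen.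

What comes out is `C#[C:13][NH:12]C` and `N[C:6]#[N:9]`. In the ynamine the ethynyl group now sits on N12, beside the methyl group and the hydrogen that N12 carried from the start. In the cyanamide, C6 and N9 make up a cyano group, and the amino group stays on C6. Now the bonds, one at a time. N9-C13 breaks. N12-C6 breaks too. N12-C13 forms, and C6-N9 rises to a triple bond. The net drawing moves the ethynyl group from N9 to N12, and N12 parts from C6. The hydrogens stay where they are: on N12, on the amino group, on the methyl group and at the alkyne end. At the saddle point the reacting atoms N12, C6, N9 and C13 form a ring of four atoms.

The level is ωB97M-V/def2-TZVP on geometries from B3LYP-D3(BJ)/def2-SVP in the gas phase throughout; each barrier is counted from the minimum at the reactant end of the path. Zero-point and thermal terms come from a frequency calculation at B3LYP-D3(BJ)/def2-SVP, at 298.15 K. From electronic energy to free energy, the first reaction's barrier in kcal/mol reads 87.3 (electronic energy), 85.4 (zero-point energy added), 85.2 (enthalpy), 86.0 (free energy, harmonic, 1 atm), 85.8 (free energy, low modes after Grimme, 1 M).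

Now we move across the board to the second reaction. What goes in is `[H]/N=[C:4](/[CH3:7])[CH2:3]C[CH:5]=[O:8]`, an open chain with an imine at one end and an aldehyde at the other. The imine nitrogen bears a hydrogen. The imine carbon C4 carries the methyl carbon C7 and the methylene carbon C3. C3 is joined through one unlabelled methylene to C5, the aldehyde carbon, and O8 is the aldehyde oxygen. H7 is one of the hydrogens on C7. The hydrogens of this molecule sit on the imine nitrogen, the methyl group, both methylene groups and the aldehyde carbon.

What comes out is `C1[CH:5]([OH:8])[CH2:3]1` and `N=[C:4]=[CH2:7]`. In the cyclopropanol, C3, C5 and the unlabelled methylene close a ring of three atoms, and C5 bears a hydroxyl group made of O8 and the former H7. In the ketenimine, C7, C4 and the nitrogen stand in a row joined by two double bonds, and the nitrogen keeps its hydrogen. Again the bonds, one at a time. C3-C4 breaks, and C7-H7 breaks. C3-C5 forms, and O8-H7 forms. C7-C4 rises to a double bond, and C5-O8 drops to a single bond. H7 has travelled from carbon to oxygen, and the chain has been cut at C3. At the saddle point the reacting atoms C3, C4, C7, H7, O8 and C5 form a ring of six atoms.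

For the second reaction, in kcal/mol: 92.0 in electronic energy, 87.0 with zero-point energy, 86.9 as an enthalpy, 87.5 as a free energy (harmonic, 1 atm), 87.4 as a free energy (low modes after Grimme, 1 M). Moving the standard state from 1 atm to 1 M leaves both free-energy barriers as they are: in each reaction one species goes in and one saddle point comes out. Apart from the standard state, the last step moves the first reaction's barrier by about -0.1 and the second's by about -0.1 kcal/mol: the low modes' treatment after Grimme.

Let us look at the two drawings next to each other. In each reaction the carbon of a carbon-nitrogen double bond gives up one of its single-bonded neighbours, and in each that carbon ends up with two neighbours. From there the drawings part ways. The first reaction hands a carbon group from one nitrogen to another, and its new bond joins nitrogen to carbon. The second reaction hands a hydrogen from carbon to oxygen, and it also joins carbon to carbon and closes a ring. Laying the two side by side on the board, we note that one or more of the bonds that form or break in the second reaction end at a hydrogen atom, in the first reaction none does; both start from one molecule and end as more than one; the two are paired because their electronic barriers lie within 5.0 kcal/mol, their heavy atoms within three, they share no molecule and are not of one class. The second reaction's barrier is the higher in both: by 4.7 kcal/mol in electronic energy and by 1.6 kcal/mol in free energy (low modes after Grimme, 1 M), a gap narrower by 3.1 kcal/mol. Step by step, the first reaction's barrier less the second's changes by +3.1 with zero-point energy, by -0.1 on the way to enthalpy, by +0.2 on the way to free energy and by -0.1 kcal/mol in the last step; a plus raises the first reaction's barrier against the second's. No other step moves the gap as far as zero-point energy does; among pairs of this kind (a hydrogen at the changing bonds in one reaction alone; both from one molecule to more than one) chosen as this one is, computed alike, in which one step leads at all, it is that step in 81 of every 100. With zero-point energy the second reaction's barrier changes by -5.0 and the first reaction's by -1.9 kcal/mol: the lower step is the second reaction's. In the second reaction, C7-H7 sits on the methyl group that hangs from the imine carbon C4. Before anything changes the first reaction has seven bonds to hydrogen as drawn, the second nine. The first reaction has seven modes above 2,500 cm-1 in the reactant and seven at the saddle point; the second has nine and eight; in both the first count equals the number of bonds to hydrogen atoms; C7-H7, the one bond to hydrogen that breaks in the second reaction, stands beside one such mode that is missing at its saddle point; the first reaction has no bond to hydrogen that breaks and keeps every such mode. The modes above 2,500 cm-1 move the first reaction's barrier by -0.3 and the second's by -3.6 kcal/mol: the second reaction's part is the lower; all other modes together move the first's by -1.6 and the second's by -1.4 kcal/mol. In this pair, as in 82 of 100 of its kind, the lower zero-point step is that of the reaction with a hydrogen among the atoms whose bonds form or break; here every pair of the kind is counted, whichever step leads, and only the two zero-point steps are compared. The modes above 2,500 cm-1 are the stretches of the bonds to hydrogen; in the second reaction the hydrogen whose bond breaks has no such stretch at the saddle point, and that stretch's zero-point energy comes off the barrier; the modes above 2,500 cm-1 put 3.3 kcal/mol between the two zero-point steps, and all other modes together close 0.2 kcal/mol of that gap again.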